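Note to self on what the forecaster had: the drawn structures, the bonds that change, the level, the medium and the question asked. It had none of the calculation's numbers. The reaction as drawn: `C1CC1[N+:5](=[CH2:1])[O-:7].CC[C:6](C)=[CH2:9]>>CC[C@@:6]1(C)[CH2:1][N:5](C2CC2)[O:7][CH2:9]1`. As drawn, from left to right, this step is a 1,3-dipolar cycloaddition of a nitrone to an alkene. Partner A is `[CH2:1]=[N+:5]([O-:7])C1CC1`, which bears C1, N5 and O7, and partner B is `[CH2:9]=[C:6](C)CC`, which bears C6 and C9.

Reading the drawing first. Partner A has a cyclopropyl ring on N5, a formal positive charge on N5, a formal negative charge on O7 and a methylene end at C1. Partner B has a methylene end at C9, and its C6 bears a methyl and an ethyl group. Two bonds form, C1-C6 and O7-C9. C1-N5 drops to a single bond and C6-C9 drops to a single bond. The product has a five-membered ring of C1, N5, O7, C9 and C6, and C6 ends up as a quaternary carbon.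

The forecaster reasoned that C6 was the demanding end of the alkene because a quaternary centre would arise there. It expected C1-C6 to stay long at the transition state. It expected O7-C9 to the terminal carbon C9 to be shorter. The forecaster judged that an alkene without conjugation would get no strong electronic help. The forecaster reasoned that the intrinsic cost of the addition and a penalty at C6 would make up the barrier. The forecaster concluded that both bonds would have come only part of the way at the saddle point, and that this would make the transition state early.

Now the calculation. The path has a single stage. The optimised saddle point has C1-C6 measuring 2.11 Å at the transition state. The forecast of 2.32 Å for C1-C6 is 0.21 Å longer than the calculated value. On the oxygen side, the same structure has O7-C9 measuring 2.12 Å. The forecast of 2.08 Å for O7-C9 is 0.04 Å shorter than the calculated value and counts as a hit. For comparison, the finished ring has C1-C6 measuring 1.55 Å at the product end of the path and O7-C9 measuring 1.44 Å.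

Lengths alone leave the look of the saddle point open, and bond orders come in here. One convention to keep straight: by bond order is meant the Wiberg bond order in the IAO basis, by charge the IAO charge, at B3LYP-D3(BJ)/def2-SVP. The two new links show a C1-C6 bond order of 0.43 at the transition state and an O7-C9 bond order of 0.37. Among the bonds already drawn in the partners, the structure has a C1-N5 bond order of 1.33, a C6-C9 bond order of 1.46 and an N5-O7 bond order of 1.21. Along the whole path, C1-C6 stands at 45% of its change in bond order, and O7-C9 stands at 39% of its change in bond order. The two forming bonds have made 42% of their change in bond order on average. The blind forecast that the transition state would be early does not hold: the saddle point is central.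

On to the energies. The level is ωB97M-V/def2-TZVP//B3LYP-D3(BJ)/def2-SVP in the gas phase, the energies are given in electronic energy and a barrier is counted from the separated molecules, unless something else is named. For the whole step, the calculation arrives at a reaction energy that comes to -31.1 kcal/mol in electronic energy between the separate, relaxed molecules of the two sides at ωB97M-V/def2-TZVP//B3LYP-D3(BJ)/def2-SVP in the gas phase.

What does it cost to distort the two partners? The electronic distortion energy of partner B at B3LYP-D3(BJ)/def2-SVP in the gas phase, 12.5 kcal/mol, is smaller than that of partner A, 15.7 kcal/mol. The 15.7 kcal/mol of electronic energy to distort partner A, the 12.5 kcal/mol of electronic energy to distort partner B and the electronic interaction energy of -15.8 kcal/mol between them add up to the barrier of 12.4 kcal/mol in electronic energy above the separated molecules at B3LYP-D3(BJ)/def2-SVP in the gas phase.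

Next, two continuum media, each tried on the same step. Going from the gas phase to the SMD (solvation model based on density) continuum model of acetonitrile at B3LYP-D3(BJ)/def2-SVP, in electronic energy, raises the barrier, counted from the separated molecules, by 2.2 kcal/mol. Going from the gas phase to the SMD (solvation model based on density) continuum model of toluene at B3LYP-D3(BJ)/def2-SVP, in electronic energy, raises the barrier, counted from the separated molecules, by 1.6 kcal/mol.

Last comes the height of the barrier across the methods. On the geometries optimised at B3LYP-D3(BJ)/def2-SVP, the saddle point's and those of the minima on both sides, the barrier in electronic energy above the separated molecules in the gas phase comes to 12.4 kcal/mol at B3LYP-D3(BJ)/def2-SVP, 20.6 kcal/mol at B3LYP/6-31G(d), 17.2 kcal/mol at B3LYP-D3(BJ)/def2-TZVP, 11.1 kcal/mol at PBE0-D3(BJ)/def2-SVP and 17.7 kcal/mol at ωB97M-V/def2-TZVP. The blind forecast of 15.5 kcal/mol for the barrier in electronic energy above the separated molecules at ωB97M-V/def2-TZVP//B3LYP-D3(BJ)/def2-SVP in the gas phase lies 2.2 kcal/mol under the calculated value.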